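I begin with what the forecaster could see. It had the drawn structures, the list of bonds that change, and the questions. It had no number of any calculation.

Let me read the same drawings. The reactant is `C=C[C:9](=C)[C:1](=[O:7])[NH:8]C`. C1 is the carbonyl carbon. It is bonded to O7, to N8 and to C9. N8 bears a methyl group and a hydrogen. C9 bears a vinyl group and a methylene end. The products are `[O+:7]#[C-:1]` and `C=C[C:9](=C)[NH:8]C`. Between the two pictures, N8-C9 forms. C1-C9 breaks. N8-C1 breaks. C1 goes off with O7 alone. The reacting atoms C1, N8 and C9 make a ring of three atoms at the saddle point.

Now the forecaster's reasoning, briefly. The forecaster pictured the amino group shifting from the acyl carbon to the neighbouring carbon. It reasoned that the stabilisation of the amide would have to be given up. It reasoned that two sigma bonds would have to go and that the small ring would be costly. The barrier should therefore be very demanding, in the forecaster's view. The forecaster thought two things would ease it. It reasoned that the diene around C9 could take up the nitrogen lone pair. It reasoned that this lone pair would make the amino group a good migrating group. For the geometry, the forecaster expected nitrogen to be largely detached from C1. It expected the new bond from N8 to C9 to be partly formed. The forecaster judged that the transition state would be central.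

The energies are electronic energies at B3LYP-D3/TZVP in the gas phase, each side as the set optimised it, each molecule on its own: the energies and the saddle point come from the RGD1 data set, which assigned the saddle point to this reaction with a trained classifier and reports no path followed from it at a DFT level. Ours are the bond orders (Wiberg, IAO basis) and the IAO charges, at B3LYP-D3(BJ)/def2-SVP on the set's geometries.

I take the ring first. The saddle point shows N8-C9 at 1.68 Å at the transition state. On this new bond: the forecast of 1.85 Å for N8-C9 came out 0.17 Å too long. The next side of the ring is N8-C1 at 1.68 Å. The forecast of 1.95 Å for N8-C1 came out 0.27 Å too long. The third side is C1-C9 at 1.57 Å.

Lengths done. Now the bond orders. I find N8-C9 with a bond order of 0.64 and N8-C1 with a bond order of 0.68. Then there is C1-C9 with a bond order of 0.80. The carbonyl bond appears as C1-O7 with a bond order of 1.95.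

How high is the saddle point? The computed answer is a barrier of 94.1 kcal/mol above the reactant. For the height, the blind forecast of 84.0 kcal/mol for the barrier came out 10.1 kcal/mol too low. The two sides differ by a reaction energy of 20.5 kcal/mol. The back reaction has a reverse barrier above the separate products that comes to 73.6 kcal/mol.

How far has each bond come? In shares: N8-C9 has made 57% of its change in bond order at the transition state, and N8-C1 has made 45% of its change in bond order. Next, C1-C9 has made 14% of its change in bond order. At the transition state, N8-C9 is further along than C1-C9. At the transition state, N8-C1 is further along than C1-C9. Over the ring, the three forming and breaking bonds have made 39% of their change in bond order on average at the transition state. As to where the saddle point stands between the two sides, the blind forecast that the transition state would be central does not hold: the transition state is early.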